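`FC(F)(F)/[CH:6]=[CH:8]/[O:2][CH2:7][C:9]#[CH:4]>>FC(F)(F)[C@H:6]([CH:4]=[C:9]=[CH2:7])[CH:8]=[O:2]`

`COc1ccc(/[CH:6]=[CH:8]/[O:2][CH2:7][C:9]#[CH:4])cc1>>COc1ccc([C@H:6]([CH:4]=[C:9]=[CH2:7])[CH:8]=[O:2])cc1`

Read from left to right, both reactions drawn here are of one class: each is a propargyl Claisen-type [3,3]-sigmatropic rearrangement to an allene.

In both reactions the reactant is a propargyl vinyl ether, and the same six atoms take part. O2 links C8, one end of the vinyl double bond C6-C8, to C7, the methylene carbon of the propargyl group; C7 carries C9, and C9 is joined by a triple bond to the terminal carbon C4. Across the chain C6, C8, O2, C7, C9, C4, one new bond forms, C6-C4, and one breaks, O2-C7. In the same step C8-O2 rises to a double bond, C7-C9 rises to a double bond, C6-C8 drops to a single bond, and C9-C4 drops from a triple to a double bond. The reactions differ in one group, the substituent on C6. In the trifluoromethyl member C6 bears a trifluoromethyl group; in the 4-methoxyphenyl member it bears a phenyl ring with a methoxy group para to the point of attachment. The varied group sits directly on an atom that gains a bond. Each product is both an aldehyde and an allene: C8 and O2 form the formyl group, C4, C9 and C7 form the allene with C7 as its methylene end, and C6, carrying one hydrogen, joins the formyl group, the allene and the varied group.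

One set of geometries, from the gas phase, serves both media; a barrier means, for both members, the height above the reactant at its lowest located minimum; the kind of energy and the level stay the same throughout: electronic energy, at B3LYP-D3(BJ)/def2-SVP; a gap is called only where it is larger than 1.0 kcal/mol.

For the trifluoromethyl member the barrier in the gas phase is 28.1 kcal/mol, for the 4-methoxyphenyl member it is 26.2 kcal/mol, a gap of 1.9 kcal/mol with the 4-methoxyphenyl member as the lower.

In a conductor-like polarizable continuum model of toluene, the trifluoromethyl member has a barrier of 28.8 kcal/mol and the 4-methoxyphenyl member one of 26.7 kcal/mol; between the two lies a gap of 2.1 kcal/mol, the 4-methoxyphenyl member being the lower.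

Going from the gas phase to the conductor-like model of toluene, the barrier of the trifluoromethyl member moves by +0.7 kcal/mol, that of the 4-methoxyphenyl member by +0.5 kcal/mol: the gap (the 4-methoxyphenyl member's barrier less the trifluoromethyl member's) goes from -1.9 kcal/mol to -2.1 kcal/mol and so moves by 0.2 kcal/mol.

Across 79 counted pairs of 54 reactions in this class, a single barrier moves by a median of 0.3 kcal/mol, the gap of a pair by a median of 0.2 kcal/mol, signs left aside; eight of ten gaps keep within 0.3 kcal/mol; 64 of the pairs have a gap that is called in the gas phase: in the conductor-like model of toluene the order is kept in 64 of these, turned round in none and too close to call in none; this pair is one of those counted.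

For a further pair of this class, carry the gap over from the gas phase to the conductor-like model of toluene unchanged and allow 0.3 kcal/mol, which covers eight cases of ten; against a gap's 0.2 kcal/mol, a barrier's own median move is 0.3 kcal/mol: more, but not twice as much; none of these numbers says how accurate the continuum model is.

Worked on this pair: a move of 0.2 kcal/mol, within the 0.3 kcal/mol that eight of ten keep; the pair's order holds: the 4-methoxyphenyl member has the lower barrier in the gas phase and in the conductor-like model of toluene.

How often such an estimate holds was counted on some computed cases of the class; for further cases it may hold less often.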